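`Br[C:3]([CH:8]=[CH2:7])=[CH2:4].CO/[CH:6]=[CH:9]/[N+](=O)[O-]`

The forecaster thought at once of a ring closure, and it pictured the four carbons of one molecule closing onto the two alkene carbons of the other. What would have to be known before any length can be guessed? The forecaster reasoned that the nitro group on C9 would pull density away from the alkene, while the methoxy group on C6 would push density in. It reasoned, mistakenly, that C9 should be the electrophilic end of that double bond; that end is in fact C6, the carbon β to the nitro group. On the other molecule the bromine on C3 was thought to be a weak donor, so that C4 should be the nucleophilic terminus. The forecaster concluded that C4-C9 should be well advanced at the saddle point and that C7-C6 should lag far behind, the methoxy group hindering it further. For the barrier the forecaster argued that the methoxy donor would partly cancel the activation by the nitro group, so that a moderate value should result. With one bond only loosely made and the diene still largely intact, the forecaster expected an early transition state.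

Before any number, the names have to be fixed: partner A is `[CH2:7]=[CH:8][C:3](=[CH2:4])Br`, which bears C3, C4, C7 and C8, and partner B is `CO/[CH:6]=[CH:9]/[N+](=O)[O-]`, which bears C6 and C9. The drawn structures say which bonds change. C7-C6 forms and C4-C9 forms, and the product holds a six-membered ring with the bromine still on C3, the methoxy group on C6 and the nitro group on C9. C7-C8 drops to a single bond, C3-C4 drops to a single bond, C6-C9 drops to a single bond, and C8-C3 rises to a double bond. At the transition state the reacting atoms form a ring of six atoms, in the exo arrangement.

How many stages does the path have? In the calculation, the path runs in one stage.

How long are the two new bonds at the saddle point? Take the bond at the methoxy-bearing carbon. The optimised structure has C7-C6 at 2.14 Å at the transition state. The forecast of 2.68 Å for C7-C6 was 0.54 Å too long. Now the bond at the nitro-bearing carbon, for which the same structure shows C4-C9 at 2.25 Å. On that distance, the forecast of 2.10 Å for C4-C9 was 0.15 Å too short, which counts as a hit. For scale, the two bonds end as C7-C6 at 1.55 Å at the product end of the path and C4-C9 at 1.54 Å.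

A length alone does not say how much of a bond exists, and a second measure is needed. A word on terms: by bond order is meant the Wiberg bond order in the IAO basis, by charge the IAO charge, at B3LYP-D3(BJ)/def2-SVP. By that measure, C7-C6 has made 41% of its change in bond order at the transition state, and C4-C9 has made 36% of its change in bond order. Set side by side, the bond order of C7-C6 at the transition state, 0.40, and that of C4-C9, 0.35, are about the same. For the whole set of changing bonds the analysis yields a synchronicity of 0.94 at the transition state. How much charge passes between the molecules? The computed answer is that partner A has given up 0.06 e of charge at the transition state. In which direction do the frontier orbitals point? Here the gap from the HOMO of partner B to the LUMO of partner A at B3LYP-D3(BJ)/def2-SVP, 6.3 eV, is larger than the gap from the HOMO of partner A to the LUMO of partner B at B3LYP-D3(BJ)/def2-SVP, 4.6 eV.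

Where on the path does the saddle point lie? Averaged, the two forming bonds have made 38% of their change in bond order on average at the transition state. The blind forecast that the transition state would be early holds: the saddle point is early.

What remains is the height of the climb, and for that a convention must be stated: energies are given in electronic energy at ωB97M-V/def2-TZVP//B3LYP-D3(BJ)/def2-SVP in the gas phase, unless something else is named, and a barrier is counted from the separated molecules. What does it cost to bend each molecule into shape, and what comes back? At the level of the geometry, the 21.6 kcal/mol of electronic energy to distort partner A, the 14.6 kcal/mol of electronic energy to distort partner B and the electronic interaction energy of -21.5 kcal/mol between them add up to the barrier of 14.7 kcal/mol in electronic energy above the separated molecules at B3LYP-D3(BJ)/def2-SVP in the gas phase. Where does the path end in energy? The calculation finds a reaction energy of -45.7 kcal/mol in electronic energy between the separate, relaxed molecules of the two sides at ωB97M-V/def2-TZVP//B3LYP-D3(BJ)/def2-SVP in the gas phase. The refined energy at the saddle point comes out as a barrier of 21.9 kcal/mol in electronic energy above the separated molecules at ωB97M-V/def2-TZVP//B3LYP-D3(BJ)/def2-SVP in the gas phase. As for the height, the blind forecast of 18.5 kcal/mol for the barrier in electronic energy above the separated molecules at ωB97M-V/def2-TZVP//B3LYP-D3(BJ)/def2-SVP in the gas phase was 3.4 kcal/mol too low.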